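`FC(F)(F)OC[C:8]1([Cl:2])[N:9]=[N:5]1>>FC(F)(F)OC[C:8][Cl:2].[N:9]#[N:5]` and `CC(C)(C)C[C:8]1([Cl:2])[N:9]=[N:5]1>>CC(C)(C)C[C:8][Cl:2].[N:9]#[N:5]`

The pair shown is made of two reactions of a single class: each time, from left to right as drawn, a loss of dinitrogen from a diazirine to a carbene.

One change separates the two structures: the trifluoromethoxy member has a trifluoromethoxy group where the tert-butyl member has a tert-butyl group. In each reaction the left-hand side is one molecule, a diazirine with a three-membered ring. The ring atoms are C8, N9 and N5, with N9 and N5 joined by a double bond, and C8 carries Cl2 and a methylene carbon outside the ring. The right-hand side is two separate molecules: a carbene, in which Cl2 and the methylene carbon are the neighbours of C8, and dinitrogen, made of N9 and N5. Two bonds break, C8-N9 and C8-N5, and the ring is gone. The bond that the right-hand side has and the left-hand side has not is the third bond between N9 and N5, drawn triple in dinitrogen. The changed group is bonded to the methylene carbon, on both sides of both reactions: through its oxygen in the trifluoromethoxy member, through its quaternary carbon in the tert-butyl member. It stands further off from the atoms whose bonds change, with the methylene carbon between it and C8.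

Reactants and products keep the structures optimised at B3LYP-D3(BJ)/def2-SVP, at whichever level their energy is computed; gas phase and electronic energy are common to the four reaction energies; lower means further towards the negative; at 1.0 kcal/mol or less apart, two reaction energies are too close to call; right-hand side less left-hand side, taken between the separate, relaxed molecules of the two sides: that is either member's reaction energy.

At B3LYP-D3(BJ)/def2-SVP the reaction energy of the trifluoromethoxy member is 11.7 kcal/mol and that of the tert-butyl member 13.7 kcal/mol; the trifluoromethoxy member's reaction energy is the lower of the two, by 2.0 kcal/mol.

For the reaction energy at B3LYP-D3(BJ)/def2-TZVP the calculation returns 3.6 kcal/mol for the trifluoromethoxy member and 5.1 kcal/mol for the tert-butyl member; the two differ by 1.5 kcal/mol, with the trifluoromethoxy member the lower.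

The difference, the tert-butyl member's reaction energy less the trifluoromethoxy member's, is itself a reaction energy: that of a formal exchange, the tert-butyl member's reaction run forwards and the trifluoromethoxy member's run backwards.

The trifluoromethoxy member's reaction energy shifts by -8.1 kcal/mol between B3LYP-D3(BJ)/def2-SVP and B3LYP-D3(BJ)/def2-TZVP; the tert-butyl member's shifts by -8.6 kcal/mol; the difference was +2.0 kcal/mol and becomes +1.5 kcal/mol: a change of 0.5 kcal/mol.

For 102 counted pairs from 78 reactions of the class, the median sizes are 7.7 kcal/mol for the shift of a reaction energy and 0.4 kcal/mol for the change of a difference; in eight pairs out of ten the change stays at 0.8 kcal/mol or less; ranking is possible at B3LYP-D3(BJ)/def2-SVP for 64 pairs: at B3LYP-D3(BJ)/def2-TZVP the ranking comes out the same in 55, opposite in none, too close to call in 9; this pair is one of the pairs counted for the class.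

On a further pair from this class, carry the difference at B3LYP-D3(BJ)/def2-SVP over unchanged; eight times out of ten the difference at B3LYP-D3(BJ)/def2-TZVP lies within 0.8 kcal/mol of that; in 55 of the 64 ranked pairs the lower member stays the same; single reaction energies are shifted at least twice as much, 7.7 kcal/mol against 0.4 kcal/mol in the median; whether either level is right in itself, these counts do not say.

Carried over unchanged, this pair's difference would be off by 0.5 kcal/mol, within the 0.8 kcal/mol allowed; the trifluoromethoxy member stays the lower member, at B3LYP-D3(BJ)/def2-SVP and at B3LYP-D3(BJ)/def2-TZVP.

How often such an estimate holds was counted on some computed cases of the class; for further cases it may hold less often.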